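The forecaster's first thought on seeing the two structures was of the atoms that would meet. The step as drawn is `[CH2:7]=[CH:8][CH:9]=[CH2:1].FC[CH:4]=[O:2]>>FC[C@@H:4]1[CH2:7][CH:8]=[CH:9][CH2:1][O:2]1`.

The step drawn here, read from left to right, is a hetero-Diels-Alder reaction of a diene with a heterodienophile.

Partner A is `[CH2:7]=[CH:8][CH:9]=[CH2:1]`, which bears C1, C7, C8 and C9, and partner B is `[O:2]=[CH:4]CF`, which bears O2 and C4. The labels show which bonds must change. Two bonds form, C7-C4 and C1-O2, and they close the ring of `FC[C@@H:4]1[CH2:7][CH:8]=[CH:9][CH2:1][O:2]1`, which has six atoms: O2, C4, C7, C8, C9 and C1. C8-C9 rises to a double bond. C7-C8, C9-C1 and C4-O2 each drop to a single bond.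

How high should the barrier be? The forecaster reasoned that the aldehyde would be an electron-poor partner. It thought the fluoromethyl group would withdraw density inductively and make C4 the more electrophilic end of the carbonyl group. The forecaster judged the diene unactivated, and it concluded that the match would be only moderate. The forecaster argued that the strong carbon-oxygen pi bond would make this step harder than an all-carbon case. It expected a further cost from bringing two molecules together.

How long should the two forming bonds be at the transition state? The forecaster reasoned that the terminal diene carbon C7 would attack the electrophilic C4 first. It argued that carbon-carbon bonds would form at shorter separations relative to their final lengths. C7-C4 should therefore be the shorter of the two. C1-O2 was thought to stay the longer one.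

What should the transition state look like? Both forming bonds should still be long there. The diene should have only partly lost its conjugation. The forecaster concluded that the transition state would be central.

What kind of path joins the two sides? The path has a single stage, and its saddle point has a single imaginary frequency of 544i cm-1.

How long are the forming bonds at that point? The optimised structure has C7-C4 measuring 2.03 Å at the transition state, and the forecast of 2.12 Å for C7-C4 was 0.09 Å too long, which counts as a hit. The other forming bond shows C1-O2 measuring 2.06 Å. The forecast of 2.40 Å for C1-O2 was 0.34 Å too long. The ring of the product carries C7-C4 measuring 1.53 Å at the product end of the path and C1-O2 measuring 1.41 Å.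

What does the imaginary mode do with these two bonds? Of the stretching of the two forming bonds in the imaginary mode, C7-C4 makes up 64%, and of the stretching of the two forming bonds in the imaginary mode, C1-O2 makes up 36%.

How far have the bonds come at the saddle point? By bond order is meant the Wiberg bond order in the IAO basis, by charge the IAO charge, at B3LYP-D3(BJ)/def2-SVP. The calculation has a bond order of 0.47 for C7-C4 at the transition state and a bond order of 0.34 for C1-O2. The chain of partner A carries a bond order of 1.41 for C7-C8, a bond order of 1.41 for C8-C9 and a bond order of 1.50 for C9-C1. The carbonyl bond of partner B has a bond order of 1.44 for C4-O2. C7-C4 stands at 46% of its change in bond order, and C1-O2 stands at 35% of its change in bond order. On average the two forming bonds stand at 41% of their change in bond order, with a synchronicity of 0.86 at the transition state. The blind forecast that the transition state would be central holds: this is a central transition state.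

Which way does charge move between the partners? Partner A has given up 0.21 e of charge at the transition state, and partner B has taken up 0.21 e of charge at the transition state. The frontier orbitals involved are the HOMO of partner A at -6.5 eV at B3LYP-D3(BJ)/def2-SVP and the LUMO of partner B at -1.3 eV at B3LYP-D3(BJ)/def2-SVP. The gap from the HOMO of partner B to the LUMO of partner A at B3LYP-D3(BJ)/def2-SVP, 6.5 eV, is larger than the gap from the HOMO of partner A to the LUMO of partner B at B3LYP-D3(BJ)/def2-SVP, 5.2 eV.

What does the climb cost? Unless something else is named, barriers are counted from the separated molecules and given in free energy (low modes after Grimme, 1 atm), in the gas phase, at ωB97M-V/def2-TZVP//B3LYP-D3(BJ)/def2-SVP. Distortion is the first cost to consider. The electronic distortion energy of partner B at B3LYP-D3(BJ)/def2-SVP in the gas phase, 13.6 kcal/mol, is smaller than that of partner A, 25.2 kcal/mol. Against this stands an electronic interaction energy of -22.3 kcal/mol between the two distorted partners at the transition state at B3LYP-D3(BJ)/def2-SVP in the gas phase. Next comes a barrier of 16.4 kcal/mol above the separated molecules, in electronic energy at B3LYP-D3(BJ)/def2-SVP in the gas phase.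

Does a change of medium matter? At B3LYP-D3(BJ)/def2-SVP, in electronic energy, a conductor-like polarizable continuum model of acetonitrile in place of the gas phase raises the barrier, counted from the separated molecules, by 1.3 kcal/mol. At B3LYP-D3(BJ)/def2-SVP, in electronic energy, the SMD (solvation model based on density) continuum model of toluene in place of the gas phase moves the barrier, counted from the separated molecules, by 0.3 kcal/mol: the two values count as about the same.

What does the whole step deliver? The calculation has a reaction energy of -10.7 kcal/mol between the separate, relaxed molecules of the two sides, in free energy (low modes after Grimme, 1 atm) at ωB97M-V/def2-TZVP//B3LYP-D3(BJ)/def2-SVP in the gas phase.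

That leaves the height of the barrier itself. On the geometries optimised at B3LYP-D3(BJ)/def2-SVP, the saddle point's and those of the minima on both sides, the barrier in free energy (low modes after Grimme, 1 atm) above the separated molecules in the gas phase comes to 32.1 kcal/mol at B3LYP-D3(BJ)/def2-SVP, 36.3 kcal/mol at B3LYP-D3(BJ)/def2-TZVP, 30.0 kcal/mol at PBE0-D3(BJ)/def2-SVP, 37.9 kcal/mol at ωB97X-D/6-311+G(d,p) and 38.0 kcal/mol at ωB97M-V/def2-TZVP. The blind forecast of 28.0 kcal/mol for the barrier in free energy (low modes after Grimme, 1 atm) above the separated molecules at ωB97M-V/def2-TZVP//B3LYP-D3(BJ)/def2-SVP in the gas phase was 10.0 kcal/mol too low.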